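We write the one change on the board: the alkene carries pentafluoroethyl in `C=CC(F)(F)C(F)(F)F` and cyclopropyl in `C=CC1CC1`. Its partner in both reactions is `C=[N+]([O-])CC(=O)OC`. We draw the pentafluoroethyl case in full: `COC(=O)C[N+:7](=[CH2:4])[O-:6].FC(F)(F)C(F)(F)[CH:1]=[CH2:3]>>COC(=O)C[N:7]1[CH2:4][CH2:3][C@H:1](C(F)(F)C(F)(F)F)[O:6]1`. Two bonds form, C4-C3 and O6-C1, and a ring of five atoms closes through N7, C4, C3, C1 and O6.

Now we locate the change. The varied group stands directly on C1, an atom of the new bond O6-C1. Its neighbour C3 is the alkene end of the other new bond, C4-C3. The group therefore sits on a reacting atom and next to a second one.

That leaves us some open questions. What does this swap do to the barrier? Does either new bond stand at a different point in the two saddle points? Does the step end at a different energy?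

We take the barrier to begin with, and we need our convention on the board: energies are given in electronic energy at ωB97M-V/def2-TZVP//B3LYP-D3(BJ)/def2-SVP in the gas phase and a barrier is counted from the separated molecules, unless something else is named. For the pair, from the cyclopropyl member to the pentafluoroethyl member the barrier in electronic energy above the separated molecules at ωB97M-V/def2-TZVP//B3LYP-D3(BJ)/def2-SVP in the gas phase goes down by 1.2 kcal/mol, from 10.9 kcal/mol to 9.7 kcal/mol.

Now we look at the two saddle points. The pentafluoroethyl member has an exo transition state with its reacting atoms in a ring of five atoms, and the cyclopropyl member has an exo transition state with a ring of five atoms as well. As for the position along the path, the transition state is early in both members.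

To follow the bonds one at a time we need a yardstick: bond orders are Wiberg bond orders in the IAO basis, at B3LYP-D3(BJ)/def2-SVP. We begin at the substituted carbon: how far has O6-C1 come in each member? Then we move one atom along: how far has C4-C3 come? And how evenly do the two new bonds share the change? The calculation finds that the two members are about the same in the mean share of their change in bond order that the two forming bonds have made, the share of its change in bond order that C4-C3 has made, the share of its change in bond order that O6-C1 has made and the synchronicity, all at the transition state.

Where does the step end? The reaction energy in electronic energy between the separate, relaxed molecules of the two sides at ωB97M-V/def2-TZVP//B3LYP-D3(BJ)/def2-SVP in the gas phase for the cyclopropyl member, -37.5 kcal/mol, and that for the pentafluoroethyl member, -37.5 kcal/mol, are about the same.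

We close the board with the barriers at the level of the geometries: the barrier in electronic energy above the separated molecules at B3LYP-D3(BJ)/def2-SVP in the gas phase for the cyclopropyl member, 4.8 kcal/mol, is higher than that for the pentafluoroethyl member, 2.4 kcal/mol.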